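In `CC[S:7]([CH2:1][CH3:4])=[N:9]C(=O)c1c(F)c(F)c(F)c(F)c1F>>[CH2:4]=[CH2:1].CC[S:7][NH:9]C(=O)c1c(F)c(F)c(F)c(F)c1F`, the bonds to be made and broken are H4-N9, which forms, and H4-C4 and C1-S7, which break. The step drawn here, read from left to right, is a syn elimination of a sulfilimine over five centres, the nitrogen taking the beta hydrogen, giving an alkene and a sulfenamide. The reactant `CC[S:7]([CH2:1][CH3:4])=[N:9]C(=O)c1c(F)c(F)c(F)c(F)c1F` is neutral as drawn and has a sulfur atom, S7, with three neighbours: two ethyl groups and N9, to which it is joined by a double bond. One of the ethyl groups carries the reacting carbons. Its methylene carbon C1 is attached to S7, and its methyl carbon C4 holds H4 beside two further hydrogens. N9 has two neighbours, S7 and the carbonyl carbon of an acyl group. That carbonyl carbon is attached to a six-membered benzene ring with a fluorine atom on each of the five remaining ring positions. Along the drawn skeleton, H4 and N9 are linked through C4, C1 and S7. Two molecules result from the step. C4-C1 rises to a double bond in the alkene `[CH2:4]=[CH2:1]`, where C4 and C1 each bear two hydrogens. In the sulfenamide `CC[S:7][NH:9]C(=O)c1c(F)c(F)c(F)c(F)c1F`, S7 has two neighbours, its ethyl group and N9, to which it is now joined by a single bond, and N9 bears the former H4 beside S7 and the carbonyl carbon. Barriers from the reactant at its lowest located minimum, in electronic energy, in the gas phase, on geometries optimised at B3LYP-D3(BJ)/def2-SVP. This step's barrier reads 36.6 kcal/mol at M06-2X/def2-TZVP and 37.2 kcal/mol at ωB97M-V/def2-TZVP, a move by +0.6 kcal/mol. Eight of ten of the 95 steps of its class computed alike show a move between +0.8 kcal/mol and +1.6 kcal/mol, with a median of +1.2 kcal/mol: this step lies under the lower end of that span. The barrier at ωB97M-V/def2-TZVP of a next step computed alike is estimated by its barrier at M06-2X/def2-TZVP with the class's median added, give or take 0.4 kcal/mol: for eight of ten or more of the counted steps the allowance was enough. For this step the sum of 36.6 kcal/mol and the median is 37.8 kcal/mol; the barrier at ωB97M-V/def2-TZVP is 37.2 kcal/mol, 0.6 kcal/mol away, outside the allowance; without the median the distance is 0.6 kcal/mol. This step is itself among the 95 steps counted.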